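`O=c1o[cH:4][cH:3][cH:7][c:8]1C(F)(F)F.OC[C:5]#[CH:2]>>O=C1O[C@H:4]2[CH:3]=[CH:7][C@:8]1(C(F)(F)F)[C:5](CO)=[CH:2]2`

`O=c1o[cH:4][cH:3][cH:7][c:8]1F.OC[C:5]#[CH:2]>>O=C1O[C@H:4]2[CH:3]=[CH:7][C@:8]1(F)[C:5](CO)=[CH:2]2`

The two reactions drawn here belong to one class: read from left to right, each is a Diels-Alder reaction of a 2-pyrone with an alkyne.

The trifluoromethyl member and the fluoro member differ at one position: C8 of the pyrone carries a trifluoromethyl group in the trifluoromethyl member and a fluorine atom in the fluoro member. The rest of each drawing is the same. Each pyrone is a six-membered ring of one oxygen and five carbons. The ring oxygen is bonded to the carbonyl carbon and to C4, and the chain C4, C3, C7, C8 leads back to the carbonyl carbon. The alkyne in both reactions is propargyl alcohol, with its triple bond between C5 and C2; C5 bears the hydroxymethyl group and C2 bears a hydrogen.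

Two bonds form in each reaction, C8-C5 and C4-C2, and no bond breaks as drawn. C7-C3 rises to a double bond, C8-C7 and C3-C4 each drop to a single bond, and C5-C2, triple in the alkyne, is a double bond in the product. The varied group stands on a reacting atom: C8 is one end of the diene unit and takes the new bond to C5, while C4, at the other end, takes the new bond to C2.

Each product is a bridged bicyclic lactone. C4 and C8 are its bridgeheads, joined by three bridges of two atoms each: C3 and C7 with their double bond, C2 and C5 with theirs, and the ring oxygen with the carbonyl carbon. C4 keeps its hydrogen, C8 keeps the varied group, and C5 keeps the hydroxymethyl group.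

Two barriers that lie 1.0 kcal/mol or less apart count as too close to call; a barrier means, for both members, the height above the separated molecules; both levels are asked on one set of geometries, optimised at B3LYP-D3(BJ)/def2-SVP; every barrier below is an electronic energy in the gas phase. At M06-2X/def2-TZVP, the trifluoromethyl member has a barrier of 22.8 kcal/mol and the fluoro member one of 19.8 kcal/mol, a gap of 3.0 kcal/mol with the fluoro member as the lower. At ωB97M-V/def2-TZVP the calculation gives 22.5 kcal/mol for the trifluoromethyl member and 19.7 kcal/mol for the fluoro member; the fluoro member's is the lower by 2.8 kcal/mol. From M06-2X/def2-TZVP to ωB97M-V/def2-TZVP the trifluoromethyl member's barrier moves by -0.3 kcal/mol and the fluoro member's by -0.1 kcal/mol; the fluoro member's barrier less the trifluoromethyl member's makes a gap of -3.0 kcal/mol before the change and of -2.8 kcal/mol after, a move of 0.2 kcal/mol. Taking the counted pairs of the class together, 533 pairs of 315 reactions, a barrier's move has a median size of 0.5 kcal/mol, a gap's move one of 0.3 kcal/mol, and eight of ten gaps move by no more than 0.6 kcal/mol; 319 of the pairs have a gap that is called at M06-2X/def2-TZVP: at ωB97M-V/def2-TZVP the order is kept in 273 of these, turned round in none and too close to call in 46; the count holds this pair too. If a further pair of this class is in question, take the gap at M06-2X/def2-TZVP as the estimate of the gap at ωB97M-V/def2-TZVP, usually to within 0.6 kcal/mol; a barrier by itself moves by 0.5 kcal/mol in the median, more than a gap (0.3 kcal/mol) but less than twice as far; the 0.6 kcal/mol comes from the spread of the gaps' moves and holds nothing of the error of either level. For this pair the gap's move is 0.2 kcal/mol: within the 0.6 kcal/mol of eight in ten; and the order stands: the lower barrier is the fluoro member's at M06-2X/def2-TZVP and at ωB97M-V/def2-TZVP.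

How often such an estimate holds was counted on some computed cases of the class; for further cases it may hold less often.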